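Read the drawing before any number: `CO/[CH:8]=[CH:5]/CCC/[CH:3]=[CH:7]/[C:4](F)=[CH2:6]>>CO[C@@H:8]1[CH2:6][C:4](F)=[CH:7][C@H:3]2CCC[C@H:5]21`. A methoxy group sits on C8, a fluorine sits on C4, and three methylene groups link C3 to C5. C6 is a bare methylene end. Two bonds form, C6-C8 and C3-C5. In the same step C4-C7 gains double-bond character, and C6-C4, C7-C3 and C8-C5 each drop to a single bond. The product as drawn holds a six-membered ring fused to a five-membered ring. The step drawn here, read from left to right, is an intramolecular Diels-Alder reaction.

What has to be known before a barrier for this step means anything? First, where the structures come from. The saddle point and the minima on both sides were optimised at B3LYP-D3(BJ)/def2-SVP, and the ring fusion at the saddle point is cis. Every other level is a single point on those geometries. That leaves two open questions. What does each change of level do to the barrier, and what number stands at each level? Unless something else is named, barriers are counted from the reactant at its lowest located minimum and given in electronic energy, in the gas phase, at B3LYP-D3(BJ)/def2-SVP.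

Start with the narrowest change. What happens when the basis set stays and only the functional is exchanged? Here from B3LYP-D3(BJ)/def2-SVP to ωB97X-D/def2-SVP//B3LYP-D3(BJ)/def2-SVP the barrier, counted from the reactant at its lowest located minimum, rises by 3.7 kcal/mol; both barriers are in electronic energy in the gas phase. And when the basis set is exchanged as well? In that case from B3LYP-D3(BJ)/def2-SVP to ωB97X-D/6-311+G(d,p)//B3LYP-D3(BJ)/def2-SVP the barrier, counted from the reactant at its lowest located minimum, rises by 5.0 kcal/mol; both barriers are in electronic energy in the gas phase. One further basis set remains to be tested, and from B3LYP-D3(BJ)/def2-SVP to ωB97X-D/def2-TZVP//B3LYP-D3(BJ)/def2-SVP the barrier, counted from the reactant at its lowest located minimum, rises by 6.3 kcal/mol; both barriers are in electronic energy in the gas phase.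

Those are differences, so a sceptic still wants the barriers themselves. The starting figure is a 28.4 kcal/mol barrier at B3LYP-D3(BJ)/def2-SVP in the gas phase, in electronic energy, above the reactant at its lowest located minimum. Beside it stands a 32.1 kcal/mol barrier at ωB97X-D/def2-SVP//B3LYP-D3(BJ)/def2-SVP in the gas phase, in electronic energy, above the reactant at its lowest located minimum. Next comes a 33.4 kcal/mol barrier at ωB97X-D/6-311+G(d,p)//B3LYP-D3(BJ)/def2-SVP in the gas phase, in electronic energy, above the reactant at its lowest located minimum. The remaining single point yields a 34.7 kcal/mol barrier at ωB97X-D/def2-TZVP//B3LYP-D3(BJ)/def2-SVP in the gas phase, in electronic energy, above the reactant at its lowest located minimum.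

What about the other end of the path, where the two new bonds are complete? The product enters with a -31.3 kcal/mol reaction energy at B3LYP-D3(BJ)/def2-SVP in the gas phase, in electronic energy, between the reactant and the product, each at its lowest located minimum. The next entry is a -39.5 kcal/mol reaction energy at ωB97X-D/def2-SVP//B3LYP-D3(BJ)/def2-SVP in the gas phase, in electronic energy, between the reactant and the product, each at its lowest located minimum. After it comes a -35.9 kcal/mol reaction energy at ωB97X-D/6-311+G(d,p)//B3LYP-D3(BJ)/def2-SVP in the gas phase, in electronic energy, between the reactant and the product, each at its lowest located minimum. The series closes with a -34.1 kcal/mol reaction energy at ωB97X-D/def2-TZVP//B3LYP-D3(BJ)/def2-SVP in the gas phase, in electronic energy, between the reactant and the product, each at its lowest located minimum.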